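A: The forecaster had the drawn structures and the list of changing bonds in front of it, and no number from the calculation. The reaction as drawn is `C[C@@:7](Oc1ccccc1)([N@H+:9]1CCC=C[C@H]1c1cccnc1)[O-:3].c1c[nH:4][c:2](=[O:5])cc1>>[N:9]1([C@@H](C=CCC1)c1cccnc1)[C@@:7](Oc1ccccc1)([OH:3])C.c1ccc[n:4][c:2]1[OH:5]`

B: What can anyone read off that?

A: The substrate carries a formal negative charge on O3 and a formal positive charge on N9, with both atoms bonded to C7. The pyridone bears H4 on N4. O3-H4 and H9-O5 form, while N9-H9 and N4-H4 break.

B: And the class of the step?

A: In kind, the step is a proton relay by way of 2-pyridone which converts a zwitterionic tetrahedral adduct into the neutral one.

B: What did the forecaster make of the barrier?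

A: It reasoned that the charge separation across C7 would be very costly in the gas phase. It judged the reactant to be a high-energy species for that reason. Neutralising the charges should release much energy, and an early, low barrier should come with that. It assumed that zero-point loss in the stretching modes would offset most of a small electronic barrier. It guessed a low free energy barrier from all this.

B: And the two bonds that break?

A: The forecaster reasoned that O3 would be by far the strongest base present in the gas phase. It thought that the proton on the pyridone nitrogen would be fairly acidic. H4 should stand past the midpoint at the transition state and closer to O3. It expected N4-H4 to be stretched to match. The forecaster thought that H9 would have moved less, because O5 would become a good acceptor only once the ring had gained negative charge. N9-H9 should be only moderately stretched, since the ammonium should be acidic too and the transfer should be exergonic.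

B: Then the calculation. What stands behind its numbers?

A: Both energies and geometries were obtained with a neural network potential, OrbMol v2. Barriers start from the minimum at the start of the path, in gas-phase free energy (1 atm, 298 K, low modes after Grimme); at the reactant end the molecules lie together as one complex.

B: How do the two sides of the step compare?

A: The step comes with a -3.8 kcal/mol reaction energy, from start to end of the path, the products lying together as one complex.

B: And how large is the barrier?

A: The calculation arrives at a 1.2 kcal/mol barrier. The blind forecast of 2.0 kcal/mol for the barrier ended up 0.8 kcal/mol too high. The barrier is counted from one arrangement and conformer of the partners, and a lower one is not ruled out.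

B: Take the forming bonds next.

A: The optimised structures set O3-H4 at 1.16 Å at the saddle beside O3-H4 at 0.99 Å at the path's end. For the other forming bond, the pair is H9-O5 at 1.47 Å at the saddle and H9-O5 at 0.99 Å at the product end. The Wiberg bond orders are those of GFN2-xTB. The saddle point carries an O3-H4 bond order of 0.50 at the saddle and an H9-O5 bond order of 0.20.

B: What about the carbon-oxygen bonds, C7-O3 and O5-C2?

A: The same structure has a C7-O3 bond order of 1.15 and an O5-C2 bond order of 1.39.

B: What of N4-H4?

A: That bond shows an N4-H4 bond order of 0.36. The optimised structures have an N4-H4 separation of 1.05 Å at the start of the path and N4-H4 at 1.34 Å at the transition state. The forecast of 1.40 Å for N4-H4 ended up 0.06 Å too long.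

B: And N9-H9?

A: Here the computation yields an N9-H9 bond order of 0.68. The computed lengths are N9-H9 at 1.04 Å in the path's first minimum and N9-H9 at 1.11 Å in the transition state. The guess of 1.20 Å for N9-H9 turned out 0.09 Å too long. The potential imitates ωB97M-V in def2-TZVPD. The energy of the saddle point was lowered by three tenths of a kcal/mol, a correction fitted to DFT on steps of this kind.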